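In `F/[CH:3]=[CH:6]/[CH:7]=[CH2:4].c1cc(C[CH:9]=[O:1])ccn1>>F[C@@H:3]1[CH:6]=[CH:7][CH2:4][C@H:9](Cc2ccncc2)[O:1]1`, fluorine sits directly on a reacting atom of the diene: C3 carries it, C4 at the other end of the chain is a methylene end, and C6 and C7 lie between them. The partner `[O:1]=[CH:9]Cc1ccncc1` is an aldehyde. Its C9 carries O1 by a double bond, one hydrogen, and a methylene carbon that bears the 4-pyridyl group. The diene `C=C/C=C/F` recurs unchanged in all five members of the series, and C9, O1 and the methylene carbon next to C9 recur in every member too.

The bond changes are common to the series. C4-C9 forms and C3-O1 forms, two new bonds that join the two molecules, and the reacting atoms C3, C6, C7, C4, C9 and O1 form a ring of six atoms at the transition state. Within that ring, C9-O1 drops to a single bond, C6-C3 drops to a single bond and C4-C7 drops to a single bond, while C7-C6 rises to a double bond. The product `F[C@@H:3]1[CH:6]=[CH:7][CH2:4][C@H:9](Cc2ccncc2)[O:1]1` is a ring of six atoms with one oxygen atom in it. Fluorine stays on C3, next to O1, and the methylene carbon with its group stays attached to C9.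

The members differ in one place: the group on that methylene carbon. This group stands outside the ring of reacting atoms, and its first atom lies two bonds from C9. In three members that atom is a carbon of a six-membered ring. The 4-pyridyl member has a ring nitrogen opposite the point of attachment, the 3-fluorophenyl member has one fluorine in the meta position of its ring, and the pentafluorophenyl member has fluorine on all five remaining ring carbons. In the dimethylcarbamoyl member the atom is a carbonyl carbon, whose nitrogen bears two methyl groups. In the fluoro member it is a fluorine atom on the methylene carbon itself. By the atom attached, the series falls into three sets: ring carbon, carbonyl carbon and fluorine.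

Several questions are open. How high is the barrier in each member, and do the three ring-bearing members stand together? Here the level is ωB97M-V/def2-TZVP//B3LYP-D3(BJ)/def2-SVP in the gas phase, energies are told in electronic energy and a barrier is measured from the separated molecules, save where something else is named. Two members come side by side: the barrier in electronic energy above the separated molecules at ωB97M-V/def2-TZVP//B3LYP-D3(BJ)/def2-SVP in the gas phase for the 4-pyridyl member, 19.8 kcal/mol, and that for the dimethylcarbamoyl member, 19.4 kcal/mol, are about the same. The next ring-bearing member comes with a barrier for the 3-fluorophenyl member of 20.5 kcal/mol in electronic energy above the separated molecules at ωB97M-V/def2-TZVP//B3LYP-D3(BJ)/def2-SVP in the gas phase. Of the remaining pair, the barrier in electronic energy above the separated molecules at ωB97M-V/def2-TZVP//B3LYP-D3(BJ)/def2-SVP in the gas phase for the fluoro member, 18.9 kcal/mol, is lower than that for the pentafluorophenyl member, 20.5 kcal/mol. The spread over the series comes out as a range of 1.6 kcal/mol between the lowest and the highest value of the barrier in electronic energy above the separated molecules at ωB97M-V/def2-TZVP//B3LYP-D3(BJ)/def2-SVP in the gas phase in the series. Beside it stands a range of 2.7 kcal/mol between the lowest and the highest value of the barrier in electronic energy above the separated molecules at B3LYP-D3(BJ)/def2-SVP in the gas phase in the series.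

Does the reaction energy change from member to member along with the barrier? Two of the values are a reaction energy of -36.1 kcal/mol in electronic energy between the separate, relaxed molecules of the two sides at ωB97M-V/def2-TZVP//B3LYP-D3(BJ)/def2-SVP in the gas phase for the 4-pyridyl member and a reaction energy of -37.5 kcal/mol in electronic energy between the separate, relaxed molecules of the two sides at ωB97M-V/def2-TZVP//B3LYP-D3(BJ)/def2-SVP in the gas phase for the dimethylcarbamoyl member. Next comes a reaction energy of -35.5 kcal/mol in electronic energy between the separate, relaxed molecules of the two sides at ωB97M-V/def2-TZVP//B3LYP-D3(BJ)/def2-SVP in the gas phase for the 3-fluorophenyl member. The remaining two are a reaction energy of -38.2 kcal/mol in electronic energy between the separate, relaxed molecules of the two sides at ωB97M-V/def2-TZVP//B3LYP-D3(BJ)/def2-SVP in the gas phase for the fluoro member and a reaction energy of -36.5 kcal/mol in electronic energy between the separate, relaxed molecules of the two sides at ωB97M-V/def2-TZVP//B3LYP-D3(BJ)/def2-SVP in the gas phase for the pentafluorophenyl member.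

Attention now passes to the two new bonds. By bond order is meant the Wiberg bond order in the IAO basis, at B3LYP-D3(BJ)/def2-SVP. Which of them has come further at the transition state, and does the answer vary with the group? Start with the distances. The optimised structures have lengths of 2.02 Å for C4-C9 and 2.08 Å for C3-O1 at the transition state of the 4-pyridyl member, lengths of 2.02 Å for C4-C9 and 2.08 Å for C3-O1 at the transition state of the dimethylcarbamoyl member and lengths of 2.05 Å for C4-C9 and 2.03 Å for C3-O1 at the transition state of the 3-fluorophenyl member. The other two members show lengths of 2.03 Å for C4-C9 and 2.07 Å for C3-O1 at the transition state of the fluoro member and lengths of 2.04 Å for C4-C9 and 2.06 Å for C3-O1 at the transition state of the pentafluorophenyl member.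

Bond orders give the second view. C4-C9 has made 49% of its change in bond order at the transition state of the 4-pyridyl member, and C3-O1 has made 28% of its change in bond order. At the transition state of the 4-pyridyl member, C4-C9 is further along than C3-O1. The carbonyl-bearing group comes next: C4-C9 has made 49% of its change in bond order at the transition state of the dimethylcarbamoyl member, and C3-O1 has made 28% of its change in bond order. C4-C9 is further along than C3-O1 at the transition state of the dimethylcarbamoyl member. In the meta-fluorinated ring, C4-C9 has made 47% of its change in bond order at the transition state of the 3-fluorophenyl member, and C3-O1 has made 31% of its change in bond order. C4-C9 has made 46% of its change in bond order at the transition state of the fluoro member, and C3-O1 has made 29% of its change in bond order. At the transition state of the fluoro member, C4-C9 is further along than C3-O1. C4-C9 has made 48% of its change in bond order at the transition state of the pentafluorophenyl member, and C3-O1 has made 29% of its change in bond order. C4-C9 is further along than C3-O1 at the transition state of the pentafluorophenyl member.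

What remains is the place of the saddle point on the path between the two sides. The transition state is early in all five members.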